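Which bonds change when `C[N:8]1C[CH:7]1[O:1][C:2](N)=O>>C[N:8](C[CH:7]=[O:1])[C:2](N)=O` runs, and how high is its barrier?

The ring of reacting atoms at the saddle point has four members: N8, C2, O1 and C7. What changes in this step is this: a carbon-nitrogen bond forms, a carbon-nitrogen bond breaks, a carbon-oxygen bond breaks and a carbon-oxygen single bond becomes a double bond; the class of this step holds steps that start from one molecule, taken from two public data sets and computed anew, that share one pattern of such changes with it. For the class it counts which bonds change and which of them share an atom, nothing else in the molecule; no member has more than 10 non-hydrogen atoms.

The reactant is built on a three-membered ring of N8, C7 and a methylene carbon. N8 carries a methyl group as its third substituent. C7 is the ring carbon that bears one hydrogen and O1. O1 is a singly bonded bridge from C7 to C2, the carbonyl carbon of a carbamoyl group, and C2 also bears a doubly bonded oxygen and an amino group. N8 and C2 are linked in the reactant only through C7 and O1. The new bond N8-C2 forms between the ring nitrogen and the carbonyl carbon. C2-O1 breaks, and this takes the carbamoyl group off O1. N8-C7 breaks, and this opens the three-membered ring. C7-O1 rises to a double bond. The product is a urea whose N8 bears a chain ending in the aldehyde group of C7 and O1, with C7 now holding its hydrogen and the methylene carbon beside that double bond.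

B3LYP-D3(BJ)/def2-SVP, gas phase, for energies, geometries and harmonic frequencies alike; in this class one molecule passes through the saddle point, and both barriers count from the minimum at the reactant end of the path. No vibration is ever at rest; what all of them keep at absolute zero is the zero-point energy, and its change enters the barrier. -1.2 kcal/mol: that is the correction of this step, whose barrier is 43.1 kcal/mol in electronic energy and 41.9 kcal/mol with zero-point energy. -1.9 kcal/mol is the median correction over 123 of the class's steps, and -2.9 kcal/mol to -1.2 kcal/mol holds four in five of them; the step told here lies at the upper end of that range. On a further step of the class take 1.9 kcal/mol off the electronic barrier and keep a margin of 1.0 kcal/mol: that held in at least four of five counted steps. Checked on this step itself: 41.2 kcal/mol from the rule, 41.9 kcal/mol from the calculation, a distance of 0.7 kcal/mol, inside the margin.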